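How high is the barrier for `C[N+:2](=[CH2:6])[CH2-:9].COC(=O)OC[C:5]#[CH:7]>>COC(=O)OC[C:5]1=[CH:7][CH2:6][N:2](C)[CH2:9]1`, and how far have the new bonds come at its transition state?

The forecaster reasoned from the first look that the two ends of the ylide should behave alike, and that the alkyne should set any difference between the new bonds. Before we follow that thought, let us read the drawing with care. As drawn, from left to right, this step is a 1,3-dipolar cycloaddition of an azomethine ylide to an alkyne. Partner A is `[CH2:6]=[N+:2]([CH2-:9])C`, which bears N2, C6 and C9, and partner B is `[CH:7]#[C:5]COC(=O)OC`, which bears C5 and C7. C6 and C9 are the two methylene ends on N2, and N2 also bears a methyl group. C7 is the terminal alkyne carbon, and C5 carries the methylene that links to the carbonate. C6-C7 and C9-C5 form, C6-N2 drops to a single bond and the triple bond C7-C5 drops to a double bond, so a five-membered ring closes.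

Now back to the forecaster. It expected the terminal carbon C7 to carry the larger frontier-orbital coefficient and to offer the easier approach. The forecaster judged that C6-C7 should be the shorter of the two forming bonds at the transition state. C9-C5 was expected to trail it by a small margin. The forecaster reasoned that an unstabilized ylide should be a high-lying dipole, and that the transition state should come early. The forecaster thought that such a ylide should meet this weakly activated alkyne over a low electronic barrier. It argued that the alkyne should still pay for bending toward the dipole, and that the free energy should include some lost rotational and translational freedom. The forecaster concluded that the free-energy barrier should carry those costs on top of the low electronic barrier.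

With that reasoning laid out, we can open the calculation, taking the energy first. Here the level is ωB97M-V/def2-TZVP//B3LYP-D3(BJ)/def2-SVP in the gas phase, energies are told in free energy (low modes after Grimme, 1 M) and a barrier is measured from the complex of the two partners, save where something else is named. The step has a barrier of 3.6 kcal/mol in free energy (low modes after Grimme, 1 M) above the complex of the two partners at ωB97M-V/def2-TZVP//B3LYP-D3(BJ)/def2-SVP in the gas phase. The blind forecast of 16.0 kcal/mol for the barrier in free energy (low modes after Grimme, 1 M) above the complex of the two partners at ωB97M-V/def2-TZVP//B3LYP-D3(BJ)/def2-SVP in the gas phase came out 12.4 kcal/mol too high. The path as a whole has a reaction energy that comes to -77.5 kcal/mol in free energy (low modes after Grimme, 1 M) between the minima at the two ends of the path at ωB97M-V/def2-TZVP//B3LYP-D3(BJ)/def2-SVP in the gas phase.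

Next, look at the geometry of the saddle point, one new bond at a time. The optimised structure has C6-C7 at 2.56 Å at the transition state. The forecast of 2.22 Å for C6-C7 came out 0.34 Å too short. Its partner in the ring closure is C9-C5 at 2.60 Å. The forecast of 2.38 Å for C9-C5 came out 0.22 Å too short. Side by side, C9-C5 at the transition state, 2.60 Å, is longer than C6-C7, 2.56 Å. For comparison, the finished ring has C6-C7 at 1.50 Å at the product end of the path and C9-C5 at 1.51 Å.

What about the electrons? The bond orders are of Wiberg's kind, in the IAO basis and the charges are IAO charges, at B3LYP-D3(BJ)/def2-SVP. Partner A has given up 0.14 e of charge at the transition state, and partner B has taken up 0.14 e of charge at the transition state. On the methylene ends of partner A, the path starts with C6 with a charge of -0.37 e at the reactant end of the path and arrives at C6 with a charge of -0.31 e at the transition state. Its other end starts with C9 with a charge of -0.40 e at the reactant end of the path and arrives at C9 with a charge of -0.33 e at the transition state. The frontier orbitals belong here too. Partner A has the HOMO of partner A at -4.2 eV at B3LYP-D3(BJ)/def2-SVP, and partner B has the HOMO of partner B at -7.7 eV at B3LYP-D3(BJ)/def2-SVP. Of the two possible pairings, the gap from the HOMO of partner B to the LUMO of partner A at B3LYP-D3(BJ)/def2-SVP, 7.7 eV, is larger than the gap from the HOMO of partner A to the LUMO of partner B at B3LYP-D3(BJ)/def2-SVP, 4.5 eV.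

Then comes the cost of deforming each partner. The electronic distortion energy of partner A at B3LYP-D3(BJ)/def2-SVP in the gas phase, 3.0 kcal/mol, and that of partner B, 4.0 kcal/mol, are about the same. The two distorted partners meet with an electronic interaction energy of -13.1 kcal/mol between the two distorted partners at the transition state at B3LYP-D3(BJ)/def2-SVP in the gas phase.

Finally, how far have the bonds come? The saddle point has C6-C7 with a bond order of 0.18 at the transition state and C9-C5 with a bond order of 0.15. The bonds of the starting partners stand as C6-N2 with a bond order of 1.37, C7-C5 with a bond order of 2.68 and N2-C9 with a bond order of 1.36. C6-C7 stands at 16% of its change in bond order, and C9-C5 stands at 14% of its change in bond order. The two forming bonds have made 15% of their change in bond order on average. The blind forecast that the transition state would be early holds: this is an early transition state.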